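We put the step on the board: `CCC[C:7](c1ccc(N2C[C@H](C[NH:6]C(C)=O)OC2=O)cc1)=[O:1].[IrH+:5]<-1<-2<-3<-4<-5(<-[c]6(C)[c-]1(C)[c]4([c]2([c]36C)C)C)[O:2]CC[NH:3]5C>>CCC[C@H:7](c1ccc(N2C[C@H](C[NH:6]C(C)=O)OC2=O)cc1)[OH:1].[Ir+:5]<-1<-2<-3<-45(<-[c]6([c]4([c]1(C)[c]2([c-]36C)C)C)C)[O:2]CC[N:3]5C`. Starting at the acetamide, we pass H6 on its nitrogen, a methylene, a cyclic carbamate and a para-disubstituted benzene ring, and arrive at C7, which carries O1 and a propyl chain. The walk continues in the other partner, from the methyl group on N3, which also carries H3, along an ethylene bridge to O2, and on to Ir5, which holds N3, O2 and H5. Arrows in the drawing mark atoms through which ligands lend electrons to the metal, and arrows from neighbouring carbons stand for one side-on hold. The charges drawn on the metal and on its ring cancel, and the complex is neutral. At the start Ir5 holds pentamethylcyclopentadienyl and an amino alkoxide. As drawn, the step is a transfer of two hydrogens, one from iridium and one from nitrogen, to a carbonyl group. In the drawing C7-H5 and O1-H3 form while Ir5-H5 and N3-H3 break. The neural network potential OrbMol v2 provided both geometries and energies. At the start and at the end the two drawn molecules lie together as a single complex.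

The forecaster saw the drawing, the kind of step, the method and a note on the starting form, but no number. The forecaster read the iridium as electron-rich, with the methyl-bearing ring and the strongly donating alkoxide making H5 quite hydridic, and took the amine proton H3 as acidic enough to be drawn toward O1, which suggested a concerted but asynchronous outer-sphere transfer with the hydride in the lead. The forecaster judged the ketone a fairly poor acceptor, damped by the aryl ring and its para nitrogen, and reasoned that this argued against a vanishing barrier. Against this, the forecaster gave substantial help to the pre-organised hydrogen bond from N3-H3 to O1, noting that counting from the bound minimum cost only part of that attraction. For the energy change, the forecaster set the new carbon-hydrogen and oxygen-hydrogen bonds against the lost aryl conjugation, and counted on donation from the amido nitrogen and the alkoxide to support the electron-poor metal, with the new alcohol able to hydrogen-bond strongly, which pointed to a step near balance and slightly downhill. From such a balanced step the forecaster expected a saddle central to slightly early in hydride transfer, with the forming carbon-hydrogen bond still long. The metal-hydrogen bond was expected to stretch only modestly, as such bonds lengthen little.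

We turn to the calculated path and take the hydride first. Ir5-H5 is 1.60 Å in the first minimum and 1.93 Å in the transition structure, and the guess of 1.72 Å for Ir5-H5 at the saddle lay 0.21 Å too short. At the saddle point C7-H5 is 1.21 Å, in the second minimum 1.10 Å, and the guess for C7-H5 at the transition state, 1.52 Å, came out 0.31 Å too long. At the saddle point the hydride lies nearer to carbon than to the metal but still bridges both, and the proton is on the move. The angle Ir5-H5-C7 measures 154° at the saddle point. The proton comes next on the board. In the first minimum N3-H3 is 1.02 Å, at the saddle point 1.16 Å, and O1-H3 is 0.98 Å in the second minimum. The saddle-point length of O1-H3 is left out, as the method fixes it less well. At the saddle point O1-C7 reads 1.33 Å; it is 1.22 Å in the first minimum and 1.42 Å in the second minimum. At the saddle point Ir5-N3 comes to 2.10 Å; it is 2.16 Å in the first minimum and 1.96 Å in the second minimum, and Ir5-O2 is 2.10 Å in the first minimum, 2.01 Å in the transition state and 1.98 Å in the second minimum. We also follow the acetamide end of the drawing: the distance H6···O2 passes from 2.0 Å in the first minimum to 3.7 Å in the transition state and to 2.8 Å in the second minimum. OrbMol v2 approximates ωB97M-V/def2-TZVPD, and a small network trained at that level on similar steps corrected its electronic energies. The electronic energies hold no zero-point energy, while a hydrogen moves in this step. Energies are gas-phase electronic energy, measured from the first minimum. We read off a barrier that comes to 22.8 kcal/mol. The start is one located arrangement of the partners, in one conformer, which need not be the lowest. The forecast of 11.0 kcal/mol for the barrier turned out 11.8 kcal/mol too low. Counted from the start, the final form is 4.6 kcal/mol higher, which leaves a barrier of 18.2 kcal/mol for the way back. For end minus start the forecast stood at -2.0 kcal/mol, 6.6 kcal/mol too low.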